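Let us start with what stands on the board. The nitrile sulfide `FC(F)(F)[C:1]#[N+:3][S-:9]` has the trifluoromethyl group on C1, a triple bond from C1 to N3, a formal positive charge on N3 and a formal negative charge on S9. C1 and S9 are the two ends of this dipole. The enone `C[C:2]1=[CH:7]CCCC1=O` is a six-membered ring with a ketone in it. C2 carries the methyl group and is bonded to the carbonyl carbon. C7, its partner in the carbon-carbon double bond, carries one hydrogen and a ring methylene.

Each end of the dipole has to find one end of that double bond, and there are two ways to pair them. On path 1, C1 goes to C2 and S9 goes to C7: `FC(F)(F)[C:1]#[N+:3][S-:9].C[C:2]1=[CH:7]CCCC1=O>>C[C@@:2]12C(=O)CCC[C@@H:7]1[S:9][N:3]=[C:1]2C(F)(F)F`. On path 2, C1 goes to C7 and S9 goes to C2: `FC(F)(F)[C:1]#[N+:3][S-:9].C[C:2]1=[CH:7]CCCC1=O>>C[C@@:2]12C(=O)CCC[C@@H:7]1[C:1](C(F)(F)F)=[N:3][S:9]2`. Either way two bonds form and C2-C7 drops to a single bond. In both drawn products C1-N3 is a double bond, S9 stays bonded to N3, C2 bears no hydrogen and C7 keeps its one hydrogen.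

A forecaster has looked at these drawings without any numbers. The forecaster reasoned that S9 would be the soft, nucleophilic end of the dipole. The forecaster thought that the carbonyl group would polarise the enone, with C7 as the electrophilic site and C2 as the electron-rich one. Path 1 should pair the nucleophilic sulfur with the electrophilic C7, and path 2 should send sulfur to C2, the wrong partner electronically. The forecaster judged that this mismatch would decide the matter. The forecaster expected that path 1 would have the lower barrier.

What follows is electronic energy at ωB97M-V/def2-TZVP on geometries from B3LYP-D3(BJ)/def2-SVP in the gas phase wherever nothing else is named, with each barrier counted from the separated molecules. The blind forecast that path 1 would have the lower barrier does not hold: the barrier in electronic energy above the separated molecules at ωB97M-V/def2-TZVP//B3LYP-D3(BJ)/def2-SVP in the gas phase on path 2, 4.2 kcal/mol, and that on path 1, 4.3 kcal/mol, are about the same.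

We now turn to the saddle points. Bond orders are Wiberg bond orders in the IAO basis, at B3LYP-D3(BJ)/def2-SVP. Let us draw each one with its two new bonds, beginning with the pairing of C1 with C2 and of S9 with C7. This saddle point has lengths of 2.31 Å for C1-C2 and 2.74 Å for S9-C7 at the transition state of path 1. S9-C7 and C1-C2 are about equally far along at the transition state of path 1.

Now we erase that and swap the ends, with C1 reaching for C7 and S9 reaching for C2. This saddle point has lengths of 2.24 Å for C1-C7 and 3.00 Å for S9-C2 at the transition state of path 2.

With both drawings up, we come back to the two barriers. The barrier in electronic energy above the separated molecules at ωB97M-V/def2-TZVP//B3LYP-D3(BJ)/def2-SVP in the gas phase of path 1 and that of path 2 lie 0.1 kcal/mol apart, which counts as about the same. Path 2 and path 1 lie too close to name a winner.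

That leaves the saddle points themselves, and we take one question at a time. How much of the change in bond order has been made? The mean share of their change in bond order that the two forming bonds have made at the transition state of path 2, 21%, and that at the transition state of path 1, 25%, are about the same. How evenly do the two forming bonds share it? The synchronicity at the transition state of path 2, 0.76, is smaller than that at the transition state of path 1, 0.97. Where do the saddle points stand on the way from the separated molecules to the products? The transition state is early in both paths.

What about the two products, with sulfur on C7 in one and on C2 in the other? The reaction energy in electronic energy between the separate, relaxed molecules of the two sides at ωB97M-V/def2-TZVP//B3LYP-D3(BJ)/def2-SVP in the gas phase on path 2, -57.3 kcal/mol, is lower than that on path 1, -55.7 kcal/mol.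

One more pair of numbers belongs on the board, from the method behind our geometries. The barrier in electronic energy above the separated molecules at B3LYP-D3(BJ)/def2-SVP in the gas phase on path 2, -1.9 kcal/mol, is lower than that on path 1, -0.5 kcal/mol.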